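`CS(=O)(=O)[N:2]=[N+:7]=[N-:1].FC(F)C[C:6]#[CH:9]`

Two bonds have to be made here, N2-C6 and N1-C9, and no link between atoms has to be cut: `CS(=O)(=O)[N:2]=[N+:7]=[N-:1].FC(F)C[C:6]#[CH:9]>>CS(=O)(=O)[n:2]1[n:7][n:1][cH:9][c:6]1CC(F)F`. The step drawn here, read from left to right, is a 1,3-dipolar cycloaddition of an azide to an alkyne.

Read the azide from the sulfur outward. The methylsulfonyl group sits on N2, N2 is bonded to N7, and N7 to the end nitrogen N1. N7 is drawn with a positive charge and N1 with a negative one. Now the alkyne. C9 is the terminal carbon and keeps its hydrogen. C6 is the inner carbon and carries a methylene that leads to the carbon with the two fluorines. C6-C9 is the triple bond, the only multiple bond in that molecule. Each end of the azide chain has to find one end of the triple bond: N2 goes to C6 and N1 goes to C9.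

The drawn product holds a five-membered ring of three nitrogens and two carbons, with no formal charges on it. Its two substituents stand on neighbouring atoms, the sulfonyl group on N2 and the difluoroethyl group on C6, and C9 is the ring's one carbon with a hydrogen. Every atom of the two starting molecules stays in the product, so nothing has to leave. The sulfur with its two oxygens and methyl group takes no part in the drawn change, and neither do the fluorines.

Two conventions come with the numbers. Unless something else is named, an energy here is an electronic energy at B3LYP-D3(BJ)/def2-SVP in the gas phase and a barrier is counted from the complex of the two partners. By bond order is meant the Wiberg bond order in the IAO basis, by charge the IAO charge.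

The atoms to watch on the way up are N2 with C6 and N1 with C9. At 25% of the stretch of the path in which the bonds change, the electronic energy at B3LYP-D3(BJ)/def2-SVP in the gas phase is 19.7 kcal/mol above the complex of the two partners, with N2-C6 at 2.27 Å (bond order 0.19), N1-C9 at 2.19 Å (0.26).

How high is the pass that the two partners have to cross? The calculation gives a barrier that comes to 20.0 kcal/mol in electronic energy above the complex of the two partners at B3LYP-D3(BJ)/def2-SVP in the gas phase. Beside it stands a barrier that comes to 23.9 kcal/mol in electronic energy above the complex of the two partners at ωB97M-V/def2-TZVP//B3LYP-D3(BJ)/def2-SVP in the gas phase.

Where does the transition state lie? 30% of the stretch of the path in which the bonds change lies before the transition state. Is that transition state early or late? Early or late is judged here by the bond orders: on average the two forming bonds have come 22% of their way at the transition state (early under 40%, late over 60%), which makes it early; the place on the way, in per cent of the stretch, is a second measure. The path runs in one stage.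

The bonds to read now are N2-C6 and N1-C9. At 96% of the stretch of the path in which the bonds change, the electronic energy at B3LYP-D3(BJ)/def2-SVP in the gas phase is 44.3 kcal/mol below the complex of the two partners, with N2-C6 at 1.51 Å (bond order 1.09), N1-C9 at 1.40 Å (1.26). The point at 96% of that stretch is not the path's end: its energy stands 15.2 kcal/mol above the minimum at the product end of the path. The whole step carries a -59.5 kcal/mol reaction energy in electronic energy between the minima at the two ends of the path at B3LYP-D3(BJ)/def2-SVP in the gas phase.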